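The bonds to be made and broken can be read off the labels of the reaction as drawn: `FC(F)(F)[C:2]#[N+:4][O-:3].N#CC/[N:5]=[CH:6]/c1ccccc1>>N#CC[N:5]1[C:2](C(F)(F)F)=[N:4][O:3][C@@H:6]1c1ccccc1`. As drawn, from left to right, this step is a 1,3-dipolar cycloaddition of a nitrile oxide to an imine.

Which bonds are new? Two bonds form. C2-N5 joins the carbon of the nitrile oxide to the nitrogen of the imine, and O3-C6 joins the oxygen of the nitrile oxide to the carbon of the imine. Both molecules stay whole, and no bond breaks outright.

What becomes of the multiple bonds? C2-N4 is drawn triple in the nitrile oxide and double in the product. N5-C6 is drawn double in the imine and drops to a single bond.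

What sits at the reacting atoms of the nitrile oxide? In `FC(F)(F)[C:2]#[N+:4][O-:3]` the chain runs from C2 through N4 to O3. C2 carries the trifluoromethyl group and no hydrogen. N4 bears the formal positive charge and O3 the formal negative charge.

What sits at the reacting atoms of the imine? In `N#CC/[N:5]=[CH:6]/c1ccccc1` N5 carries a cyanomethyl group, a methylene bearing the cyano group. C6 carries a phenyl ring and one hydrogen. No bond of the cyano group or the phenyl ring changes.

What shape does the step pass through? At the saddle point C2, N4, O3, C6 and N5 form a ring of five atoms.

What is new in the product, `N#CC[N:5]1[C:2](C(F)(F)F)=[N:4][O:3][C@@H:6]1c1ccccc1`? A five-membered ring now holds both new bonds, and the formal charges are gone. C2 bears the trifluoromethyl group and stands between N5 and N4. C6 is a stereocentre, bearing O3, N5, the phenyl ring and its hydrogen.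

Counted from the separated molecules: electronic energies, gas phase, geometries from B3LYP-D3(BJ)/def2-SVP throughout. 12.9 kcal/mol at M06-2X/def2-TZVP, 10.7 kcal/mol at ωB97M-V/def2-TZVP: this step's barrier moves by -2.2 kcal/mol between the two. In its class, 50 steps computed alike, the same change comes to -2.6 kcal/mol in the median and to between -3.4 kcal/mol and -1.6 kcal/mol in eight of ten: this step lies inside that span. For a next step of this class computed alike: add the class's median to the barrier at M06-2X/def2-TZVP and allow for 1.0 kcal/mol: in eight of ten or more of these steps the sum lay that near the barrier at ωB97M-V/def2-TZVP. On this step itself 12.9 kcal/mol with the median added gives 10.3 kcal/mol, 0.4 kcal/mol from the 10.7 kcal/mol at ωB97M-V/def2-TZVP: within that allowance; with nothing added the two barriers lie 2.2 kcal/mol apart; this step is itself among the 50 steps counted.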